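`CCOC(=O)c1ccc(/[C:8]([N:3]=[N+:7]=[N-:9])=[N:5]\C)cc1`

Take the structure on the left and read off what stands around the reacting atoms. C8 carries three things: a benzene ring with an ethyl ester group at the opposite ring position, an azide chain that starts at N3, and a double bond to N5. N5 bears a methyl group. The azide chain runs C8, N3, N7, N9, and you can see its formal charges, plus on N7 and minus on N9. Here is the whole reaction as drawn, with the reacting atoms labelled: `CCOC(=O)c1ccc(/[C:8]([N:3]=[N+:7]=[N-:9])=[N:5]\C)cc1>>CCOC(=O)c1ccc(-[c:8]2[n:3][n:7][n:9][n:5]2C)cc1`

As drawn, from left to right, this step is an azide-tetrazole ring closure.

What has to happen? Follow the labels across the arrow. N5 and N9 share no bond on the left and share one on the right, and N5-N9 is the one new bond in the drawing. Nothing breaks. The atoms of C8-N3, N5-C8 and N7-N9 stay joined on both sides, and all three links end up in the new ring. The product on the right holds a five-membered ring of one carbon and four nitrogens. Its carbon still carries the benzene ring with the ester, and the methyl group stands on the ring nitrogen next to that carbon.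

So you have some questions to put to this step. Where on the path does the transition state lie? How high does it stand? In how many stages do the bonds change? Where along the way does N5-N9 reach its midpoint? And how far does the transition state stand above the product end?

Two conventions come in here, and you need them for everything below. Unless something else is named, an energy here is an electronic energy at B3LYP-D3(BJ)/def2-SVP in the gas phase, and a barrier is counted from the minimum at the reactant end of the path. Likewise, by bond order is meant the Wiberg bond order in the IAO basis.

Now walk the path from the reactant end, and keep your eye on the gap between N5 and N9, the atoms of the new bond. At 1% of the stretch of the path in which the bonds change the electronic energy at B3LYP-D3(BJ)/def2-SVP in the gas phase is 9.9 kcal/mol above the minimum at the reactant end of the path, with N5-N9 at 2.52 Å (bond order 0.11).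

Next, how do the bonds go? Along the path the bonds change in one stage. And the midpoint of the new bond? N5-N9 is half changed at 59% of the stretch of the path in which the bonds change.

Now the top of the climb. Where is it? The transition state comes at 32% of that stretch, and judged by how far the bond changes have come, the transition state is early. How high is it? The climb comes out as a barrier of 13.1 kcal/mol in electronic energy above the minimum at the reactant end of the path at B3LYP-D3(BJ)/def2-SVP in the gas phase. Beside it stands a barrier of 13.9 kcal/mol in electronic energy above the minimum at the reactant end of the path at ωB97M-V/def2-TZVP//B3LYP-D3(BJ)/def2-SVP in the gas phase.

Go to that same point on the path and look again at the gap between N5 and N9, the one you read a moment ago. At 32% of the stretch of the path in which the bonds change the electronic energy at B3LYP-D3(BJ)/def2-SVP in the gas phase is 13.1 kcal/mol above the minimum at the reactant end of the path, with N5-N9 at 2.19 Å (bond order 0.32).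

The point at 32% of that stretch is not the path's end: its energy stands 31.2 kcal/mol above the minimum at the product end of the path. The calculation gives a -18.1 kcal/mol reaction energy in electronic energy between the minima at the two ends of the path at B3LYP-D3(BJ)/def2-SVP in the gas phase.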